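`C[C:9]1=[C:7](Br)[C:6](=O)[C:3](=[O:1])[N:2]1C>>C/[C:9]([C:7](Br)=[C:6]=O)=[N:2]\C.[C-:3]#[O+:1]`

`CCOC(=O)[C:7]1=[C:9](C)[N:2](C)[C:3](=[O:1])[C:6]1=[O:5]>>CCOC(=O)[C:7](/[C:9](C)=[N:2]/C)=[C:6]=[O:5].[C-:3]#[O+:1]`

Taken from left to right as drawn, the one reaction is a loss of carbon monoxide from a pyrrole-2,3-dione to an imidoylketene and so is the other.

The one change between the two reactions is the group on C7: a bromine atom in the bromo member, an ethoxycarbonyl group in the ethoxycarbonyl member. On the left-hand side of each reaction stands a single molecule, a five-membered ring. That ring runs from N2 through C3, C6, C7 and C9 back to N2, with carbonyl groups at C3 and C6 and a double bond between C7 and C9. On the right-hand side stand two molecules: carbon monoxide, made up of C3 and O1, and an open chain in which C6 is the ketene carbon on C7 and C9 is the imine carbon bound to N2. Two bonds are gone, N2-C3 and C3-C6, and the ring is open. N2-C9 rises to a double bond. C6-C7 rises to a double bond. C7-C9 drops to a single bond. C3-O1 rises to a triple bond. The changed group sits on C7 on each side, and C7 is itself an atom whose bonds change. In the ring, C7 is next to C6 and C9 and two bonds from C3. In the chain, C7 is the carbon between C6 and C9, and C3 belongs to the separate carbon monoxide.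

For both members the reaction energy is taken between the separate, relaxed molecules of the two sides, right-hand side less left-hand side; the level B3LYP-D3(BJ)/def2-SVP and electronic energy are common to the four reaction energies; lower means more negative or less positive, and a lower member is named only where the two differ by more than 1.0 kcal/mol; the structures of reactants and products were optimised once, in the gas phase, and both media use them. The reaction energies in the gas phase are 46.4 kcal/mol (the bromo member) and 41.7 kcal/mol (the ethoxycarbonyl member); the ethoxycarbonyl member's reaction energy is the lower of the two, by 4.7 kcal/mol. Taken in a conductor-like polarizable continuum model of toluene, the reaction energy is 49.5 kcal/mol in the bromo member's case and 45.3 kcal/mol in the ethoxycarbonyl member's; the ethoxycarbonyl member's reaction energy is the lower of the two, by 4.2 kcal/mol. The difference, the ethoxycarbonyl member's reaction energy less the bromo member's, is what a formal exchange would cost or give: the ethoxycarbonyl member's reaction forwards together with the bromo member's backwards. From the gas phase to the conductor-like model of toluene, +3.1 kcal/mol is the shift of the bromo member's reaction energy and +3.6 kcal/mol that of the ethoxycarbonyl member's; the difference between the two changes by 0.5 kcal/mol, from -4.7 kcal/mol to -4.2 kcal/mol. For 202 pairs from 139 reactions of the class, 0.4 kcal/mol is the median size of a difference's change, 2.3 kcal/mol that of a reaction energy's shift; in eight pairs out of ten the change is 0.8 kcal/mol or less; of 150 pairs with a lower member in the gas phase, that member is still the lower in the conductor-like model of toluene in 139, the other one in none, and the call is too close in 11; this pair was itself counted. In the case of one more pair from this class, take the difference in the conductor-like model of toluene to be its value in the gas phase: within 0.8 kcal/mol of that value eight times out of ten; the ranking is kept in 139 of 150 ranked pairs; single reaction energies are shifted at least twice as much, 2.3 kcal/mol against 0.4 kcal/mol in the median; the accuracy of the continuum model is not what these counts test. Carried over unchanged, this pair's difference would be off by 0.5 kcal/mol, within the 0.8 kcal/mol allowed; the ranking is the same both times: the ethoxycarbonyl member lies lower in the gas phase and in the conductor-like model of toluene.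

How often such an estimate holds was counted on some computed cases of the class; for further cases it may hold less often.

On the same geometries the more reliable ωB97M-V/def2-TZVP gives gas-phase reaction energies of +36.7 kcal/mol for the bromo member and +31.4 kcal/mol for the ethoxycarbonyl member.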